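The bonds to be made and broken can be read straight off the drawn reaction, labels and all: `CC(C)C[C:3]1=[CH:1][C@@H:9](C)[S:4](=O)(=O)[CH2:7]1>>CC(C)C[C:3](/[CH:1]=[CH:9]/C)=[CH2:7].O=[S:4]=O`. I start with S4, the atom that has to leave. In `CC(C)C[C:3]1=[CH:1][C@@H:9](C)[S:4](=O)(=O)[CH2:7]1` it holds four neighbours: C9, C7 and two oxygens. On the product side it holds the two oxygens and nothing else. So C9-S4 and C7-S4 break, and S4 departs with its oxygens as sulfur dioxide, `O=S=O`. Those are the two bonds that break outright, and no new bond joins atoms that were apart.

Now the carbons. The ring as drawn has five members: C3, C1, C9, S4 and C7. Take S4 out and an open chain of four carbons remains, C7, C3, C1 and C9, joined in that sequence. The ring double bond stands between C3 and C1, and the two ends of the chain, C7 and C9, have each lost their partner. Simple bookkeeping on the drawn structures settles the rest: C9-C1 rises to a double bond, C3-C7 rises to a double bond, and C1-C3 drops to a single bond. That gives the diene `C=C(/C=C/C)CC(C)C`.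

The substituents ride along. The isobutyl group stays on C3, an inner carbon of the diene. C7, the ring methylene, becomes the methylene end. The methyl group stays on C9, the one stereocentre of the reactant. In the product C9 carries a double bond, the stereocentre is gone, and the C9-C1 double bond is drawn trans.

What does it take to push S4 out of this ring? Energies are electronic, at B3LYP-D3(BJ)/def2-SVP; the barrier is counted from the minimum at the reactant end of the path; each number in a solvent rests on single points at the gas-phase geometries and is set against the gas phase; 0.5 kcal/mol or less counts as about the same. For the departure of S4 with its two oxygens, the calculation finds a barrier of 19.5 kcal/mol in the gas phase. The two carbons on S4 differ as drawn: C9 carries the methyl group and C7 carries two hydrogens. With the conductor-like model, acetonitrile raises the barrier by 0.6 kcal/mol; toluene raises it by 0.4 kcal/mol: the second counts as about the same as in the gas phase. With SMD, acetonitrile raises the barrier by 0.5 kcal/mol; toluene raises it by 0.2 kcal/mol: both count as about the same as in the gas phase. For each solvent the two continuum models, the conductor-like one and SMD, give barriers within 0.5 kcal/mol of each other. Both oxygens stay on S4 from start to finish. Charges are IAO charges. The labelled atoms are C1, C3, C7, C9 and S4, the five ring atoms as drawn, and at them C9-S4 and C7-S4 break, C9-C1 and C3-C7 rise to double bonds, and C1-C3 drops to a single bond. The labelled atoms bear 0.60 e less charge, whatever its sign, at the transition state than at the reactant end of the path. Take 100 steps computed alike whose labelled atoms bear over 0.10 e less charge, signs aside, at the transition state: acetonitrile in the conductor-like model lowers the barrier in 31 of them, leaves it about the same in 36 and raises it in 33; this step is among the 33 with the higher barrier; in SMD acetonitrile leaves this step's barrier about the same. B3LYP-D3(BJ)/def2-SVP puts this step's gas-phase barrier too low: on the same geometries ωB97M-V/def2-TZVP gives 33.4 kcal/mol.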